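Bonds to make and break, by atom label, in `CCOC(=O)c1ccc([CH2:9][c:4]2[n:7][o:8][c:3](=O)[o:5]2)cc1>>CCOC(=O)c1ccc([CH2:9][N:7]=[C:4]=[O:5])cc1.O=[C:3]=[O:8]`: C9-N7 forms, C9-C4 breaks, N7-O8 breaks, C3-O5 breaks. The step drawn here, read from left to right, is a loss of carbon dioxide from a dioxazolone to an isocyanate (the Lossen type).

Left side first. The reactant `CCOC(=O)c1ccc([CH2:9][c:4]2[n:7][o:8][c:3](=O)[o:5]2)cc1` is a benzene ring with two groups para to each other: an ethyl ester group on one ring carbon, and on the other a methylene carbon that links the benzene ring to a five-membered dioxazolone ring. Order round the dioxazolone: C4, N7, O8, C3, O5, and O5 is bonded back to C4. C4 carries C9, C3 carries a carbonyl oxygen outside the ring, and N7 has no partner outside the ring. C9 is the methylene carbon, with its two hydrogens and the benzene ring as its other partners.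

Right side: two molecules. The isocyanate `CCOC(=O)c1ccc([CH2:9][N:7]=[C:4]=[O:5])cc1` has C9 bonded to N7, N7 bonded to C4, and O5 as the terminal atom on C4. The other product, carbon dioxide `O=[C:3]=[O:8]`, is C3 with O8 on one side and the former carbonyl oxygen on the other.

Bond bookkeeping: one bond forms and three break. C9-C4 breaks and C9-N7 forms, which means C9 passes from C4 to N7. N7-O8 breaks, and C3-O5 breaks as well, cutting the ring at two places and releasing C3 and O8 as one unit. C4-O5, a ring single bond on the left, rises to a double bond on the right. O8-C3 likewise rises to a double bond.

A reaction energy is the difference between the separate, relaxed molecules of the two sides; both levels are run on one set of geometries, from B3LYP-D3(BJ)/def2-SVP; all energies are electronic energies in the gas phase. This step's reaction energy reads -38.6 kcal/mol at B3LYP-D3(BJ)/def2-SVP and -42.6 kcal/mol at B3LYP-D3(BJ)/def2-TZVP: the reaction energy shifts by -4.0 kcal/mol. Within the class, over 256 counted steps, shifts run from -4.5 kcal/mol to -3.5 kcal/mol in eight cases of ten, with a median of -3.9 kcal/mol; among those counted, this step lies inside that span. For a further step in this class, take 3.9 kcal/mol off its reaction energy at B3LYP-D3(BJ)/def2-SVP to estimate the one at B3LYP-D3(BJ)/def2-TZVP; the margin is 0.6 kcal/mol, that span's farthest reach from its median; what the margin covers is the shift's spread among the counted steps, not the error of either level. For this step the rule yields -38.6 kcal/mol less 3.9 kcal/mol, that is -42.5 kcal/mol; at B3LYP-D3(BJ)/def2-TZVP the calculation gives -42.6 kcal/mol, a gap of 0.1 kcal/mol, inside the margin.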